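Student: In `NOC(=O)CC(=O)C=O`, four atoms are supposed to swap partners in one step. How does that run, and how high is the climb?

Tutor: Start with what the drawing tells you. The labelled reactant is `N[O:4][C:2](=O)C[C:8](=O)[CH:5]=O`. C2 is the carbonyl carbon of an ester whose single-bonded oxygen, O4, carries an amino group. One methylene group separates C2 from C8, a ketone carbonyl carbon. C8 is bonded directly to C5, the carbon of an aldehyde group at the end of the chain. The products are `O=[C:2]1C[C:8]1=O`, a three-membered carbon ring with two carbonyl groups side by side, and `N[O:4][CH:5]=O`, in which O4 sits on the former aldehyde carbon. So two bonds form and two bonds break. C2-C8 forms and C5-O4 forms. C8-C5 breaks and C2-O4 breaks. The four reacting atoms make up a ring of four atoms at the transition state.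

What would one say from the structures alone? A forecaster who saw only the drawings reasoned that a swap of two single bonds across such a small cyclic array should be costly. It reasoned that closing the small ring with two neighbouring carbonyl carbons should leave the product poorly off, and it expected the stable fragment that departs to give too little back. The forecaster concluded that the barrier should be very high, and that the transition state should look like the products, which would make it late. On the sequence, the forecaster thought that O4 would reach for the aldehyde carbon, and that this should loosen the ester bond C2-O4 at the outset. It expected the carbon-carbon bond C8-C5 to last longer, since it judged that bond to be the stronger and less polarised one, though it was probably mistaken about the strength, as a bond between two carbonyl carbons is weak for a carbon-carbon bond. The forecaster pictured a path in two stages through one transition state, an oxygen shift that would be followed by the carbon-carbon cleavage.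

Now walk the computed path from the reactant end. Two conventions come with it: the level is B3LYP-D3(BJ)/def2-SVP in the gas phase and the energies are given in electronic energy, unless something else is named; a barrier is counted from the minimum at the reactant end of the path. Also, charges are IAO charges and bond orders are Wiberg bond orders in the IAO basis.

Look at the oxygen and its two carbon neighbours, C2 and C5: 26% into the stretch of the path in which the bonds change, the electronic energy at B3LYP-D3(BJ)/def2-SVP in the gas phase stands at 39.5 kcal/mol above the minimum at the reactant end of the path; C2-C8 is 2.19 Å long (bond order 0.04), C5-O4 is 1.95 Å long (0.26), C8-C5 is 1.63 Å long (0.85), C2-O4 is 1.62 Å long (0.72).

The next thing to watch is the carbon skeleton, meaning the contact between C2 and C8 and the link from C8 to C5. Where is the top of the path? In the calculation, the transition state comes at 67% of the stretch of the path in which the bonds change. Just beyond it, all four distances are worth reading again: 76% into the stretch of the path in which the bonds change, the electronic energy at B3LYP-D3(BJ)/def2-SVP in the gas phase stands at 87.4 kcal/mol above the minimum at the reactant end of the path; C2-C8 is 1.77 Å long (bond order 0.54), C5-O4 is 1.46 Å long (0.85), C8-C5 is 2.19 Å long (0.21), C2-O4 is 2.05 Å long (0.18).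

Do the bonds change one after the other? For the ester bond and the ring-closing bond, along the path C2-O4 changes before C2-C8. As to the two breaking bonds, the blind forecast that C2-O4 would change before C8-C5 along the path holds: along the path C8-C5 lags behind C2-O4. The forecast that the path would run in two stages does not hold: the path has a single stage. On the place of the saddle point, the forecast that the transition state would be late holds: judged by how far the bond changes have come, the transition state is late.

And the height you asked about? The path's own top corresponds to a 90.7 kcal/mol barrier in electronic energy above the minimum at the reactant end of the path at B3LYP-D3(BJ)/def2-SVP in the gas phase. A single-point energy on the same geometries yields a 94.3 kcal/mol barrier in electronic energy above the minimum at the reactant end of the path at ωB97M-V/def2-TZVP//B3LYP-D3(BJ)/def2-SVP in the gas phase. Regarding the size of the climb, the blind forecast of 65.0 kcal/mol for the barrier in electronic energy above the minimum at the reactant end of the path at B3LYP-D3(BJ)/def2-SVP in the gas phase lies 25.7 kcal/mol under the calculated value.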